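What does putting an isopropyl group in place of the methoxy group on the alkyne do to this ring-forming reaction?

The place to begin is the drawing: `C/[N+:10]([CH2-:3])=[CH:2]/[C:9](C)=[O:6].CO[C:7]#[CH:4]>>CO[C:7]1=[CH:4][CH2:3][N:10](C)[C@H:2]1[C:9](C)=[O:6]`. Take the ylide, `C/[N+:10]([CH2-:3])=[CH:2]/[C:9](C)=[O:6]`. Its C3 is a bare methylene end bonded to N10, and N10 carries a methyl group. The other end of the unit, C2, is doubly bonded to N10 and carries the acetyl group, whose carbonyl carbon is C9 and whose oxygen is O6. The alkyne `CO[C:7]#[CH:4]` has a hydrogen on C4 and the methoxy group on C7. Two bonds form, C2-C7 and C3-C4. The product `COC1=CCN(C)[C@H]1C(C)=O` holds a five-membered ring with one nitrogen in it.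

The one change is the alkyne `[CH:4]#[C:7]C(C)C`, with the isopropyl group on C7 where the methoxy group stood. The rest of the drawing stays as it was. C7 is an atom that gains a bond, and its new neighbour is C2, the carbon bearing the acetyl group.

What might one expect from the structures alone? The forecaster reasoned that the oxygen lone pair of the methoxy group would push density onto C4 and polarize the alkyne. It thought that this alkyne would also bend more easily out of linearity. For the isopropyl group it expected weak donation and a poorer frontier orbital match with the ylide. The branched group beside the acetyl-bearing C2 should add to that barrier. The forecaster concluded that the methoxy member would have the lower barrier, and it guessed how wide the gap would be.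

Energies are given in electronic energy at ωB97M-V/def2-TZVP//B3LYP-D3(BJ)/def2-SVP in the gas phase and a barrier is counted from the separated molecules, unless something else is named. On the order of the two barriers, the blind forecast that the methoxy member would have the lower barrier holds: the barrier in electronic energy above the separated molecules at ωB97M-V/def2-TZVP//B3LYP-D3(BJ)/def2-SVP in the gas phase for the methoxy member, 4.9 kcal/mol, is lower than that for the isopropyl member, 6.7 kcal/mol. The blind forecast of 3.0 kcal/mol for the gap by which the methoxy member would lie below the other, both barriers taken in electronic energy above the separated molecules at ωB97M-V/def2-TZVP//B3LYP-D3(BJ)/def2-SVP in the gas phase, came out 1.2 kcal/mol too large, which counts as a hit. In the calculation, the barrier in electronic energy above the separated molecules at ωB97M-V/def2-TZVP//B3LYP-D3(BJ)/def2-SVP in the gas phase of the isopropyl member lies 1.8 kcal/mol above that of the methoxy member.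

Now to the transition states, where we follow each new bond. For that, by bond order is meant the Wiberg bond order in the IAO basis, at B3LYP-D3(BJ)/def2-SVP. The varied group sits on C7. The next bond to ask about is C2-C7. The two members are about the same in the mean share of their change in bond order that the two forming bonds have made and the share of its change in bond order that C2-C7 has made, all at the transition state.

The other new bond, C3-C4, starts at C4, the neighbour of C7. Here the share of its change in bond order that C3-C4 has made at the transition state of the methoxy member, 22%, is smaller than that at the transition state of the isopropyl member, 30%. Within the methoxy member, C3-C4 and C2-C7 are about equally far along at the transition state of the methoxy member.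

How evenly do the two new bonds change in each member? The synchronicity at the transition state of the methoxy member, 0.97, is larger than that at the transition state of the isopropyl member, 0.74. And where do the two transition states sit on the path? The transition state is early in both members.

The isopropyl member ends in `CC(=O)[C@@H]1C(C(C)C)=CCN1C`, and the reaction energy in electronic energy between the separate, relaxed molecules of the two sides at ωB97M-V/def2-TZVP//B3LYP-D3(BJ)/def2-SVP in the gas phase for the isopropyl member, -71.9 kcal/mol, is higher than that for the methoxy member, -79.6 kcal/mol.

A second reckoning of the barriers remains. The methoxy member has a 2.0 kcal/mol barrier in electronic energy above the separated molecules at B3LYP-D3(BJ)/def2-SVP in the gas phase for the methoxy member. The isopropyl member has a 3.0 kcal/mol barrier in electronic energy above the separated molecules at B3LYP-D3(BJ)/def2-SVP in the gas phase for the isopropyl member.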